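Which bonds have to be made and broken, label by label, in `CC(=O)[CH:1]=[N+:3]=[N-:5].CC(=O)N[C:8](C)=[CH2:4]>>CC(=O)N[C@:8]1(C)[N:5]=[N:3][C@H:1](C(C)=O)[CH2:4]1`?

The step drawn here, read from left to right, is a 1,3-dipolar cycloaddition of a diazo compound to an alkene.

Two bonds are new on the product side. C1-C4 joins the diazo carbon to the methylene carbon of the alkene, and N5-C8 joins the terminal nitrogen to the substituted alkene carbon. Nothing comes apart as drawn, but two double bonds are gone: C1-N3 drops to a single bond, and C4-C8 drops to a single bond.

What comes in on the left? The first molecule, `CC(=O)[CH:1]=[N+:3]=[N-:5]`, is a diazo ketone with the chain C1, N3, N5. It has a formal positive charge on N3 and a formal negative charge on N5, and C1 carries one hydrogen and an acetyl group. The second, `[CH2:4]=[C:8](C)NC(C)=O`, is an alkene with a bare methylene end at C4. Its other alkene carbon, C8, bears a methyl group and the nitrogen of an acetamide group.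

What stands on the right? There is one molecule, `CC(=O)N[C@@:8]1(C)[CH2:4][C@@H:1](C(C)=O)[N:3]=[N:5]1`, built on a five-membered ring of C1, N3, N5, C8 and C4. It carries no formal charge on N3 or N5. Both C1 and C8 are drawn as stereocentres, and C8 has no hydrogen.

For both reaction energies the reactant side's energy is taken off the product side's: a difference between the separate, relaxed molecules of the two sides; the geometries, the harmonic frequencies and the energies all come from one level, B3LYP-D3(BJ)/def2-SVP in the gas phase; in this class two molecules become one.

This step's reaction energy: -28.3 kcal/mol in electronic energy, -24.0 kcal/mol with zero-point energy; the correction is +4.3 kcal/mol.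

The correction is a change in zero-point energy, the energy that every vibration keeps even at absolute zero: where two molecules join, part of their translation and rotation turns into new vibrations, which add to the product side's zero-point energy.

Class aside, over 22,029 computed steps in which two molecules become one, none larger than 28 non-hydrogen atoms, the corrections centre on a median of +4.5 kcal/mol, with four in five between +3.4 kcal/mol and +5.6 kcal/mol; without a class to go by, the estimate is the electronic reaction energy plus 4.5 kcal/mol, give or take 1.1 kcal/mol. That margin comes from the classes counted, most of them cycloadditions, and holds less often outside them.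

Counting this class alone, 719 steps give a median correction of +4.9 kcal/mol, four in five between +4.1 kcal/mol and +5.6 kcal/mol; this step lies inside that range.

The class's rule gives a further step's reaction energy with zero-point energy as its electronic reaction energy plus 4.9 kcal/mol, give or take 0.8 kcal/mol, as far as that range reaches from the median; it is the correction's spread that the margin measures: how accurate the reaction energy is at this level is another matter.

For this step the count of molecules alone leads to -23.8 kcal/mol, the calculation to -24.0 kcal/mol: a gap of 0.2 kcal/mol, inside the count's margin of 1.1 kcal/mol.

The class's rule, worked likewise: -28.3 kcal/mol plus 4.9 kcal/mol gives -23.4 kcal/mol, 0.6 kcal/mol from the computed -24.0 kcal/mol, inside the class's margin of 0.8 kcal/mol; the nearer estimate is the coarser one. B3LYP-D3(BJ)/def2-SVP puts this step's electronic reaction energy too high: on the same geometries ωB97M-V/def2-TZVP gives -35.9 kcal/mol.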